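An acetyl group, a methyl group and a difluoromethyl group are spread along a chain of three nitrogen atoms, and a second difluoromethyl group stands on an alkyne carbon, in the reaction `CC(=O)[N-:8]/[N+:7](C)=[N:9]/C(F)F.FC(F)[C:6]#[CH:3]>>CC(=O)[N:8]1[N:7](C)[N:9](C(F)F)[C:6](C(F)F)=[CH:3]1`. The acetyl group is bonded to N8, one end of the chain, and N8 bears the formal negative charge. The methyl group is bonded to N7, the middle atom, which bears the formal positive charge. The difluoromethyl group at the other end is bonded to N9, and N9 is joined to N7 by a double bond. The two formal charges cancel, so the molecule is neutral overall. In the alkyne, C6 carries the difluoromethyl group and C3 is the terminal carbon with its hydrogen. The product shows what has to happen. Its ring holds five atoms, N8, N7, N9, C6 and C3, so each end of the chain has gained a bond to an alkyne carbon. The new bond N9-C6 joins the nitrogen with the difluoromethyl group to the carbon with the other such group, so these two groups stand on neighbouring ring atoms. The new bond N8-C3 joins the acetyl-bearing nitrogen to the terminal carbon. In the product N7 has three single bonds, to N8, to N9 and to its methyl group, and the chain bears no formal charge. How high is the barrier to closing this ring? Each number in a solvent rests on single points at the gas-phase geometries, in electronic energy at B3LYP-D3(BJ)/def2-SVP, and is set against the gas phase; the barrier is counted from the complex of the two partners; up to 0.5 kcal/mol counts as about the same. At the saddle point the reacting atoms form a ring of five atoms. The calculation assigns this step a barrier of 11.0 kcal/mol in the gas phase. With the conductor-like model, acetonitrile lowers the barrier by 0.5 kcal/mol; toluene lowers it by 0.2 kcal/mol: both count as about the same as in the gas phase. The acetyl group stays on N8 and the methyl group on N7 throughout the step. With SMD, acetonitrile lowers the barrier by 0.9 kcal/mol; toluene lowers it by 0.3 kcal/mol: the second counts as about the same as in the gas phase. For each solvent the two continuum models, the conductor-like one and SMD, give barriers within 0.5 kcal/mol of each other. The difluoromethyl groups stay on N9 and C6. Charges are IAO charges. The labelled atoms are the three chain nitrogens N8, N7 and N9 and the two alkyne carbons C6 and C3; at them N9-C6 and N8-C3 form, N9-N7 drops to a single bond, and C6-C3 drops from a triple to a double bond. Signs aside, the labelled atoms bear 0.23 e less charge at the transition state than at the reactant end of the path. Take 100 steps computed alike whose labelled atoms bear over 0.10 e less charge, signs aside, at the transition state: acetonitrile in the conductor-like model lowers the barrier in 31 of them, leaves it about the same in 35 and raises it in 34; this step is among the 35 with about the same barrier; in SMD acetonitrile lowers this step's barrier.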